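In `c1ccc([N+:3](=[CH2:4])[O-:2])cc1.C/[CH:8]=[CH:1]\CC#N>>C[C@@H:8]1[CH2:4][N:3](c2ccccc2)[O:2][C@@H:1]1CC#N`, the nitrogen N3 carries a phenyl group, O2 and the methylene end C4, while the double bond C8-C1 has a methyl group on C8 and a cyanomethyl arm on C1, and these two groups stand cis. As drawn, from left to right, this step is a 1,3-dipolar cycloaddition of a nitrone to an alkene. Read forward, C4-C8 forms between the methylene end and the carbon with the methyl group, and O2-C1 forms at the carbon with the cyanomethyl arm. C4-N3 drops to a single bond, and C8-C1 drops to a single bond. The product `C[C@@H:8]1[CH2:4][N:3](c2ccccc2)[O:2][C@@H:1]1CC#N` holds a five-membered ring of C8, C4, N3, O2 and C1.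

The forecaster judged the alkene electronically ordinary because neither substituent conjugated with the double bond. An internal cis alkene should also react more sluggishly than a terminal one. The forecaster concluded that the barrier would lie above that of a simple terminal alkene. The forecaster reasoned that two pi bonds would give way to two sigma bonds in a clearly exothermic reaction. Lost conjugation between the nitrone and the phenyl ring should temper that gain, and the closing ring should do the same.

The level is ωB97M-V/def2-TZVP//B3LYP-D3(BJ)/def2-SVP in the gas phase, the energies are given in electronic energy and a barrier is counted from the separated molecules, unless something else is named. The saddle point of the step presents a barrier of 7.3 kcal/mol at ωB97M-V/def2-TZVP//B3LYP-D3(BJ)/def2-SVP in the gas phase, in electronic energy, above the separated molecules. As for the height of this climb, the blind forecast of 14.5 kcal/mol for the barrier in electronic energy above the separated molecules at ωB97M-V/def2-TZVP//B3LYP-D3(BJ)/def2-SVP in the gas phase was 7.2 kcal/mol too high.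

The kind of energy is the next thing to vary. With zero-point energy, the same saddle point stands at a barrier of 8.9 kcal/mol at ωB97M-V/def2-TZVP//B3LYP-D3(BJ)/def2-SVP in the gas phase, in electronic energy with zero-point energy, above the separated molecules. Enthalpy brings a barrier of 8.3 kcal/mol at ωB97M-V/def2-TZVP//B3LYP-D3(BJ)/def2-SVP in the gas phase, in enthalpy, above the separated molecules. Free energy gives a barrier of 22.2 kcal/mol at ωB97M-V/def2-TZVP//B3LYP-D3(BJ)/def2-SVP in the gas phase, in free energy (harmonic, 1 atm), above the separated molecules. The treatment of low modes after Grimme gives each vibration an entropy between that of a harmonic oscillator and that of a free rotor, closer to the rotor the softer the vibration, while zero-point energy and enthalpy stay harmonic. Free energy under that treatment gives a barrier of 22.9 kcal/mol at ωB97M-V/def2-TZVP//B3LYP-D3(BJ)/def2-SVP in the gas phase, in free energy (low modes after Grimme, 1 atm), above the separated molecules. For the other standard state, harmonic free energy gives a barrier of 20.3 kcal/mol at ωB97M-V/def2-TZVP//B3LYP-D3(BJ)/def2-SVP in the gas phase, in free energy (harmonic, 1 M), above the separated molecules. The low-mode treatment on that standard state gives a barrier of 21.0 kcal/mol at ωB97M-V/def2-TZVP//B3LYP-D3(BJ)/def2-SVP in the gas phase, in free energy (low modes after Grimme, 1 M), above the separated molecules.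

The count can also start at the complex that the two partners form. Electronic energy from that complex gives a barrier of 14.5 kcal/mol at ωB97M-V/def2-TZVP//B3LYP-D3(BJ)/def2-SVP in the gas phase, in electronic energy, above the complex of the two partners. Free energy from the same complex gives a barrier of 17.3 kcal/mol at ωB97M-V/def2-TZVP//B3LYP-D3(BJ)/def2-SVP in the gas phase, in free energy (harmonic, 1 M), above the complex of the two partners.

The step shows a reaction energy of -28.3 kcal/mol at B3LYP-D3(BJ)/def2-SVP in the gas phase, in electronic energy, between the minima at the two ends of the path. The path has a reaction energy of -33.6 kcal/mol at ωB97M-V/def2-TZVP//B3LYP-D3(BJ)/def2-SVP in the gas phase, in electronic energy, between the minima at the two ends of the path. The two sides show a reaction energy of -40.7 kcal/mol at ωB97M-V/def2-TZVP//B3LYP-D3(BJ)/def2-SVP in the gas phase, in electronic energy, between the separate, relaxed molecules of the two sides. The blind forecast of -26.0 kcal/mol for the reaction energy in electronic energy between the separate, relaxed molecules of the two sides at ωB97M-V/def2-TZVP//B3LYP-D3(BJ)/def2-SVP in the gas phase was 14.7 kcal/mol too high.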